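`COC(=O)[c:9]1[n:5][n:3][cH:11][n:2][n:7]1.CC[C:4]#[C:8]C`

Bonds to make: C9-C8 and C11-C4, both new, in `COC(=O)[c:9]1[n:5][n:3][cH:11][n:2][n:7]1.CC[C:4]#[C:8]C>>CC[C:4]1=[C:8](C)[C@@:9]2(C(=O)OC)[N:5]=[N:3][C@@H:11]1[N:2]=[N:7]2`. As drawn, no bond breaks outright; everything else is a change of bond order. C9 carries the ester group and C11 its hydrogen, and these two carbons stand opposite each other in the six-membered ring of the reactant, whose other four atoms are N5, N3, N2 and N7. On the other partner, C8 carries the methyl group and C4 the ethyl group. C9-N5, C9-N7, N3-C11 and N2-C11 each drop to a single bond. N5-N3 and N7-N2 each rise to a double bond. C8-C4 drops from a triple to a double bond. In the product, C9 and C11 are bridgeheads linked by three two-atom bridges: C8-C4, N5-N3 and N7-N2.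

As drawn, from left to right, this step is a Diels-Alder reaction of an azine with an alkyne.

The saddle point and the minima on both sides were optimised at B3LYP-D3(BJ)/def2-SVP, and every other level here is a single point on those geometries. Open questions for later me: how high is the barrier at the geometry's own level? How far does the number differ at each of the four other levels? And what does the reaction energy come to at each of them? The level is B3LYP-D3(BJ)/def2-SVP in the gas phase, the energies are given in electronic energy and a barrier is counted from the separated molecules, unless something else is named.

Shifts now, barriers after them, taking one functional after another and one basis set after another. To begin, in electronic energy in the gas phase, the change from B3LYP-D3(BJ)/def2-SVP to B3LYP/6-31G(d)//B3LYP-D3(BJ)/def2-SVP raises the barrier, counted from the separated molecules, by 9.7 kcal/mol. Next, in electronic energy in the gas phase, the change from B3LYP-D3(BJ)/def2-SVP to B3LYP-D3(BJ)/6-31G(d)//B3LYP-D3(BJ)/def2-SVP lowers the barrier, counted from the separated molecules, by 1.3 kcal/mol. Then, in electronic energy in the gas phase, the change from B3LYP-D3(BJ)/def2-SVP to M06-2X/6-311+G(d,p)//B3LYP-D3(BJ)/def2-SVP raises the barrier, counted from the separated molecules, by 2.6 kcal/mol. Last, in electronic energy in the gas phase, the change from B3LYP-D3(BJ)/def2-SVP to M06-2X/def2-TZVP//B3LYP-D3(BJ)/def2-SVP raises the barrier, counted from the separated molecules, by 5.1 kcal/mol.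

For the barriers themselves, in the same order of levels, with the geometry's own level in front, one set of structures, the saddle point and the minima on both sides as optimised at B3LYP-D3(BJ)/def2-SVP, gives a barrier in electronic energy above the separated molecules in the gas phase of 9.4 kcal/mol at B3LYP-D3(BJ)/def2-SVP, 19.1 kcal/mol at B3LYP/6-31G(d), 8.1 kcal/mol at B3LYP-D3(BJ)/6-31G(d), 12.0 kcal/mol at M06-2X/6-311+G(d,p) and 14.5 kcal/mol at M06-2X/def2-TZVP.

Now the other end of the path, product against reactants, in the same order. The geometry's own level comes in with a reaction energy of -40.4 kcal/mol at B3LYP-D3(BJ)/def2-SVP in the gas phase, in electronic energy, between the separate, relaxed molecules of the two sides. The first single point has a reaction energy of -31.4 kcal/mol at B3LYP/6-31G(d)//B3LYP-D3(BJ)/def2-SVP in the gas phase, in electronic energy, between the separate, relaxed molecules of the two sides. Next stands a reaction energy of -42.6 kcal/mol at B3LYP-D3(BJ)/6-31G(d)//B3LYP-D3(BJ)/def2-SVP in the gas phase, in electronic energy, between the separate, relaxed molecules of the two sides. The calculation then has a reaction energy of -40.1 kcal/mol at M06-2X/6-311+G(d,p)//B3LYP-D3(BJ)/def2-SVP in the gas phase, in electronic energy, between the separate, relaxed molecules of the two sides. Closing the series is a reaction energy of -36.8 kcal/mol at M06-2X/def2-TZVP//B3LYP-D3(BJ)/def2-SVP in the gas phase, in electronic energy, between the separate, relaxed molecules of the two sides.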